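A: We stand at the reactant end of the path, before any bond has started to change, and the reaction as drawn is `FC(F)(F)O[C@H:7]1[CH:1]=[CH:6][S:5]1>>FC(F)(F)O/[CH:7]=[CH:1]/[CH:6]=[S:5]`.
B: Take me through the left side, atom by atom.
A: The left side holds a ring of four atoms. Its members are S5, C6, C1 and C7. C1 and C6 share the double bond, S5 links C6 to C7, and C7 is bound to C1. C7 also carries one hydrogen and, through oxygen, the trifluoromethyl group.
B: Now the right side.
A: The right side is an open chain. The oxygen with its trifluoromethyl group stays on C7, C7 is doubly bound to C1, C1 is singly bound to C6, and C6 is doubly bound to S5.
B: Give the step its name.
A: As drawn, from left to right, this step is a four-electron ring opening of a 2H-thiete.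
B: Now list the bonds that the drawing changes.
A: S5-C7 breaks. C1-C7 rises to a double bond. S5-C6 rises to a double bond. C6-C1 drops to a single bond. As drawn, S5 keeps C6 as its one neighbour, and C7 keeps oxygen, C1 and hydrogen.
B: Then we need the path. State the conventions for its numbers.
A: Unless something else is named, an energy here is an electronic energy at B3LYP-D3(BJ)/def2-SVP in the gas phase and a barrier is counted from the minimum at the reactant end of the path. For the bonds, the charges are IAO charges and the bond orders are of Wiberg's kind, in the IAO basis.
B: Then watch S5-C7, the bond that breaks.
A: At 26% of the stretch of the path in which the bonds change, the electronic energy at B3LYP-D3(BJ)/def2-SVP in the gas phase is 8.9 kcal/mol above the minimum at the reactant end of the path, with S5-C7 at 2.18 Å (bond order 0.80).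
B: Where does the transition state lie?
A: 56% of the stretch of the path in which the bonds change lies before the transition state.
B: How far has the breaking bond come there?
A: Early or late is judged here by the bond order: the breaking bond has come 50% of its way at the transition state (early under 40%, late over 60%), which makes it central; the place on the way, in per cent of the stretch, is a second measure. The path runs in one stage.
B: How high is the transition state?
A: The climb comes out as a barrier that comes to 13.4 kcal/mol in electronic energy above the minimum at the reactant end of the path at B3LYP-D3(BJ)/def2-SVP in the gas phase. Beside it, the calculation gives a barrier that comes to 19.3 kcal/mol in electronic energy above the minimum at the reactant end of the path at ωB97M-V/def2-TZVP//B3LYP-D3(BJ)/def2-SVP in the gas phase.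
B: Stay with S5-C7 on the far side of the saddle point.
A: At 97% of the stretch of the path in which the bonds change, the electronic energy at B3LYP-D3(BJ)/def2-SVP in the gas phase is 5.9 kcal/mol above the minimum at the reactant end of the path, with S5-C7 at 2.77 Å (bond order 0.18). The point at 97% of that stretch is not the path's end: its energy stands 16.9 kcal/mol above the minimum at the product end of the path. The step has a reaction energy of -11.0 kcal/mol in electronic energy between the minima at the two ends of the path at B3LYP-D3(BJ)/def2-SVP in the gas phase.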